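Question: for the addition of `[CH2:2]=[CH:1]C(N)=O` to `[CH2:5]=[CH:8][C:6](=[CH2:4])Br`, which barrier does each level of theory give when the structures are kept as they were optimised at a single level?

Answer. At the saddle point the reacting atoms form a ring of six: C1, C2, C5, C8, C6 and C4. The diene `Br[C:6]([CH:8]=[CH2:5])=[CH2:4]` carries the bromine on C6 and reacts in its s-cis shape through its two methylene ends, C4 and C5. The partner `NC(=O)[CH:1]=[CH2:2]` brings the double bond C2-C1, with the amide group on C1. Two bonds form, C5-C2 and C4-C1. Within the diene, C5-C8 drops to a single bond and C6-C4 drops to a single bond, while C8-C6 rises to a double bond. In the alkene partner, C2-C1 drops to a single bond. The product is the cyclohexene `NC(=O)[C@@H:1]1[CH2:2][CH2:5][CH:8]=[C:6](Br)[CH2:4]1`, in which the bromine still stands on C6 and the amide group on C1, next to C4. The approach is endo.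

The saddle point and the minima on both sides were optimised at B3LYP-D3(BJ)/def2-SVP in the gas phase; every other level is a single point on those structures. Three things are open. How high is the barrier at the level that gave the structures? What does each of the other levels make of it? By how much, and in which direction, does each of them differ from the starting level?

As a convention, energies are given in electronic energy at B3LYP-D3(BJ)/def2-SVP in the gas phase, unless something else is named, and a barrier is counted from the separated molecules. For this addition the optimisation yields an 11.0 kcal/mol barrier in electronic energy above the separated molecules at B3LYP-D3(BJ)/def2-SVP in the gas phase. With the dispersion term left out, the same step has a 21.3 kcal/mol barrier in electronic energy above the separated molecules at B3LYP/def2-SVP//B3LYP-D3(BJ)/def2-SVP in the gas phase. The contribution of that term has its own number: at B3LYP-D3(BJ)/def2-SVP, in electronic energy, the D3(BJ) dispersion term lowers the barrier, counted from the separated molecules, by 10.3 kcal/mol. The next level in the series gives a 9.4 kcal/mol barrier in electronic energy above the separated molecules at PBE0-D3(BJ)/def2-SVP//B3LYP-D3(BJ)/def2-SVP in the gas phase. Then comes a 15.3 kcal/mol barrier in electronic energy above the separated molecules at ωB97X-D/def2-SVP//B3LYP-D3(BJ)/def2-SVP in the gas phase. The one level with a different basis set returns a 17.8 kcal/mol barrier in electronic energy above the separated molecules at ωB97M-V/def2-TZVP//B3LYP-D3(BJ)/def2-SVP in the gas phase.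

The reaction energy at the starting level is asked next, and the calculation finds a reaction energy in electronic energy between the separate, relaxed molecules of the two sides at B3LYP-D3(BJ)/def2-SVP in the gas phase that comes to -48.5 kcal/mol.

Now the shifts against the starting level, in the same order of levels. In electronic energy in the gas phase, the change from B3LYP-D3(BJ)/def2-SVP to PBE0-D3(BJ)/def2-SVP//B3LYP-D3(BJ)/def2-SVP lowers the barrier, counted from the separated molecules, by 1.6 kcal/mol. In electronic energy in the gas phase, the change from B3LYP-D3(BJ)/def2-SVP to ωB97X-D/def2-SVP//B3LYP-D3(BJ)/def2-SVP raises the barrier, counted from the separated molecules, by 4.3 kcal/mol. In electronic energy in the gas phase, the change from B3LYP-D3(BJ)/def2-SVP to ωB97M-V/def2-TZVP//B3LYP-D3(BJ)/def2-SVP raises the barrier, counted from the separated molecules, by 6.7 kcal/mol.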